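In `N#CC/C=[C:1]1\[CH2:8][C:4](=O)[O:3]1>>N#CCC=[C:1]=[O:3].O=[C:4]=[CH2:8]`, the groups at the reacting atoms can be read directly from the drawing: C4 bears a carbonyl oxygen, C8 bears two hydrogens, and C1 bears an exocyclic double bond to a carbon that carries one hydrogen and a cyanomethyl group. As drawn, from left to right, this step is a [2+2] cycloreversion of a 4-alkylidene beta-lactone to two ketenes.

The reactant `N#CC/C=[C:1]1\[CH2:8][C:4](=O)[O:3]1` is built on a four-membered ring of three carbons and one oxygen. Going round it, C1 is joined to C8, C8 to C4, C4 to O3, and O3 back to C1. C1 carries the ring oxygen and the ring methylene beside its exocyclic double bond, and it holds no hydrogen. C4 is a carbonyl carbon with O3 as its ester oxygen, and C8 stands between C1 and C4 with no substituent beyond its two hydrogens. The cyano group stands three bonds away from C1, at the end of the side chain, and none of its bonds change. The exocyclic double bond at C1 likewise stays as drawn.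

Two ring bonds break, C8-C1 and C4-O3, and these are the two opposite bonds of the ring. The other two ring bonds remain, and each rises to a double bond: C8-C4 and O3-C1. The new molecules are `N#CCC=[C:1]=[O:3]`, in which C1 is doubly bonded to O3 and to the carbon bearing the cyanomethyl group, and `[CH2:8]=[C:4]=O`, in which C4 is doubly bonded to C8 and to its carbonyl oxygen, with C8 a terminal methylene.

Counted from the reactant at its lowest located minimum: electronic energies, gas phase, geometries from B3LYP-D3(BJ)/def2-SVP throughout. At B3LYP/def2-SVP this step's barrier is 49.3 kcal/mol, at B3LYP-D3(BJ)/def2-SVP 48.2 kcal/mol: a move by -1.1 kcal/mol. The class's own record, 42 steps computed alike: a median move of -1.3 kcal/mol, eight of ten from -1.9 kcal/mol to -1.0 kcal/mol: this step lies inside that span. Add the class's median to a barrier at B3LYP/def2-SVP: in eight of ten or more of these steps the sum lay within 0.6 kcal/mol of the barrier at B3LYP-D3(BJ)/def2-SVP; on a next step of the class allow for as much. This step's own sum, 48.0 kcal/mol, misses its barrier at B3LYP-D3(BJ)/def2-SVP by 0.2 kcal/mol: within the allowance; taken as it is, the barrier at B3LYP/def2-SVP misses that at B3LYP-D3(BJ)/def2-SVP by 1.1 kcal/mol; this step is itself among the 42 steps counted.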